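`C/[C:6](=[CH:5]/[C:1](C(F)(F)F)=[O:4])[O:7][C:2](=O)c1ncco1`

A: C1 carries a trifluoromethyl group and a carbonyl oxygen, O4. C6 carries a methyl group and a single-bonded oxygen, O7. C5 stands between them, with one hydrogen, a single bond to C1 and a double bond to C6.

B: And what sits on O7?

A: The acyl carbon C2. It holds its own carbonyl oxygen and a five-membered oxazole ring, attached through the ring carbon that lies between the ring nitrogen and the ring oxygen. So O7 and C2 belong to an ester group, and O4 belongs to a trifluoromethyl ketone.

B: Write the step out.

A: As drawn, it is `C/[C:6](=[CH:5]/[C:1](C(F)(F)F)=[O:4])[O:7][C:2](=O)c1ncco1>>C[C:6](/[CH:5]=[C:1](/C(F)(F)F)[O:4][C:2](=O)c1ncco1)=[O:7]`.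

B: Which bonds does that ask for?

A: O4-C2 forms and O7-C2 breaks. The acyl carbon C2 leaves O7 and ends on O4, so one bond forms and one breaks, both at C2.

B: That leaves a chain of five atoms: O4, C1, C5, C6, O7. What happens along it?

A: C1-C5 rises to a double bond and C5-C6 drops to a single bond. C6-O7 rises to a double bond and O4-C1 drops to a single bond.

B: So the ketone and the ester swap ends?

A: Yes. In the product, C6 carries the methyl group and a carbonyl oxygen, O7, and C1 carries the trifluoromethyl group and the ester oxygen O4. C5 keeps its one hydrogen, now with the double bond to C1.

B: And the remaining groups?

A: The methyl group, the trifluoromethyl group, the ring and the carbonyl oxygen on C2 change no bond in this step.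

B: How high is the barrier for this transfer?

A: Each number in a solvent rests on single points at the gas-phase geometries, in electronic energy at B3LYP-D3(BJ)/def2-SVP, and is set against the gas phase; the barrier is counted from the minimum at the reactant end of the path; up to 0.5 kcal/mol counts as about the same. In the calculation, the transfer of C2 from O7 to O4 has a barrier of 16.1 kcal/mol in the gas phase.

B: With the conductor-like model, acetonitrile raises the barrier by 0.6 kcal/mol; toluene raises it by 0.4 kcal/mol: the second counts as about the same as in the gas phase.

A: With SMD, acetonitrile raises the barrier by 0.4 kcal/mol; toluene raises it by 0.1 kcal/mol: both count as about the same as in the gas phase.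

B: For each solvent the two continuum models, the conductor-like one and SMD, give barriers within 0.5 kcal/mol of each other.

A: By charge is meant the IAO charge.

B: The labelled atoms, as drawn, are C1, C2, C5, C6, O4 and O7, and the bonds that change at them are O4-C2, O7-C2, C1-C5, C6-O7, O4-C1 and C5-C6.

A: The labelled atoms bear 0.11 e more charge, whatever its sign, at the transition state than at the reactant end of the path. Of every 100 steps computed alike whose labelled atoms bear over 0.10 e more charge, signs aside, at the transition state, acetonitrile in the conductor-like model lowers the barrier in 62, leaves it about the same in 21 and raises it in 17: this step is one of the 17 with the higher barrier; in SMD acetonitrile leaves this step's barrier about the same.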